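At the reactant end of the path, where no bond has started to change, there are two separate molecules. One is trimethylsilyl azide, `C[Si](C)(C)N=[N+]=[N-]`, a chain of three nitrogen atoms with a silicon atom on one end. The other is cyanoacetylene, `C#CC#N`, a carbon-carbon triple bond with a cyano group on one carbon and a hydrogen on the other. What becomes of them? With labels on the reacting atoms, the step runs `C[Si](C)(C)[N:6]=[N+:9]=[N-:8].N#C[C:7]#[CH:2]>>C[Si](C)(C)[n:6]1[n:9][n:8][cH:2][c:7]1C#N`. As drawn, from left to right, this step is a 1,3-dipolar cycloaddition of an azide to an alkyne.

Which atoms of the azide take part? N6 is the nitrogen that carries the silicon. N9 is the middle nitrogen, with a formal positive charge, and N8 is the terminal nitrogen, with a formal negative charge and no substituent. As drawn, N6-N9 and N9-N8 are both double bonds.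

Which atoms of the alkyne take part? C7 is the carbon that carries the cyano group, and C2 is the carbon that carries the hydrogen. The bond between them, C7-C2, is drawn as a triple bond.

Which bonds are new? Two bonds form in this step. N6-C7 joins the nitrogen bearing silicon to the carbon bearing the cyano group. N8-C2 joins the terminal nitrogen to the carbon bearing the hydrogen.

What happens to the bonds already there? None of them breaks. N6-N9, N9-N8 and C7-C2 all stay in place, and each gives up bond order. The product is a triazole, a five-membered ring of three nitrogen atoms and two carbon atoms, running N6, N9, N8, C2, C7 and back to N6. Its drawing carries no formal charges.

What do the reacting atoms bear? The trimethylsilyl group, a silicon atom with three methyl groups, stays on N6. The cyano group stays on C7, and the hydrogen stays on C2. N9 and N8 carry no group at either end of the step. N6 and C7 are neighbours in the product, so the trimethylsilyl and cyano groups stand on adjacent ring atoms.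

What shape do the reacting atoms take on the way? At the saddle point they form a ring of five atoms: N6, N9, N8, C2 and C7.

A bond's progress is the share made of its change in Wiberg bond order from end to end of the path; the energies, electronic, in the gas phase, at B3LYP-D3(BJ)/def2-SVP, count from the complex of the two partners. 19.3 kcal/mol up to the saddle point, -60.9 kcal/mol from end to end of the path. The saddle point has N6-C7 at 2.20 Å (bond order 0.27) and N8-C2 at 2.05 Å (bond order 0.37).

24%: so far, on the mean, the two forming bonds have come at the saddle point; over 145 steps of the class, computed alike, the median is 22%, and the middle eight tenths run from 21% to 24%: this step lies at the upper edge of that span, within a point of its end. Cut in two at their median reaction energy, -66.6 kcal/mol, these steps stand so: the more downhill half has its saddle points at a median of 21%, the other half at 22%: within a point of each other: in this class the two halves do not part; this step is of the less downhill half. Taken class by class, 87 classes computed alike: the classes' saddle points lie at a median of 27% in the third with the most downhill median reaction energies (-107.9 kcal/mol to -31.5 kcal/mol), 39% in the middle third, 51% in the third at the uphill end (-9.5 kcal/mol to +39.7 kcal/mol); this step's class, at -66.6 kcal/mol, belongs to the first third; for related steps textbooks know this direction, the more downhill the earlier the saddle point, as the Hammond postulate. Within 2 points of the median of this step's class: there lie eight of ten or more of its steps, and so much a next step of the class has to allow for.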